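Exam question: which bonds must be made and broken in `CC(=O)[C:7](/[CH:5]=[N:3]/C)=[N+:1]=[N-:8]>>CC(=O)[c:7]1[cH:5][n:3](C)[n:8][n:1]1`, and what barrier does the step carry in two calculations on one set of geometries? The step drawn here, read from left to right, is a ring closure of an alpha-diazoimine to a 1,2,3-triazole. The one bond to be made is N3-N8, and no bond is drawn as broken outright. In the reactant, N3 is the imine nitrogen, carrying a methyl group and doubly bonded to C5, which bears one hydrogen. C7 carries the acetyl group and the diazo unit, with N1 as its central, positively charged nitrogen and N8 as its terminal, negatively charged one. N3-C5 and C7-N1 drop to single bonds and C5-C7 gains double-bond character. The product has a new five-membered ring of C7, C5, N3, N8 and N1, with no formal charge on any atom. Geometries from B3LYP-D3(BJ)/def2-SVP; on them electronic energies in the gas phase, barriers from the reactant at its lowest located minimum. -0.3 kcal/mol: by so much this step's barrier moves from B3LYP/def2-SVP, 6.8 kcal/mol, to B3LYP-D3(BJ)/def2-SVP, 6.5 kcal/mol. Eight of ten of the 80 steps of its class computed alike show a move between -1.1 kcal/mol and +0.1 kcal/mol, with a median of -0.6 kcal/mol: this step lies inside that span. Here the allowance outweighs the class's median move, -0.6 kcal/mol; what carries over to a next step computed alike is the barrier at B3LYP/def2-SVP plus the class's median, with an allowance of 0.7 kcal/mol, as an estimate of the barrier at B3LYP-D3(BJ)/def2-SVP: in the class itself that held for eight of ten or more of the steps. If nothing is added, this step's barrier at B3LYP/def2-SVP is 0.3 kcal/mol off the one at B3LYP-D3(BJ)/def2-SVP; with the median added the sum reads 6.2 kcal/mol and misses by 0.3 kcal/mol: within the allowance. This step is itself among the 80 steps counted.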